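What is the barrier of this step, and which numbers can be quoted as that barrier? In `CCO[C:2]1=[CH:6][CH:4]=[CH:1][C@:5]1(C)[CH:3]=O>>CCO[C@@:2]1([CH:3]=O)[CH:6]=[CH:4][CH:1]=[C:5]1C`, the ring carbon C5 on the left carries a methyl group and the formyl carbon C3, and its ring neighbour C2 carries an ethoxy group. The ring has five atoms. The C3-C2 bond forms and the C3-C5 bond breaks. In the same step, as drawn, C5-C1 and C6-C4 rise to double bonds, and C2-C6 and C4-C1 drop to single bonds.

As drawn, from left to right, this step is a [1,5]-sigmatropic shift of an acyl group around a cyclopentadiene ring.

From the structures alone, one would expect two influences on the height of the barrier. The forecaster reasoned that the carbonyl group should accept electron density from the ring at the bridged transition state. It mistakenly reasoned that the ethoxy group should make C2 electron-rich, though this donor enriches C6 and C1 instead, and on that premise it expected the group to help C3 bridge toward C2. The forecaster expected both effects to lower the barrier. For the reaction energy, the forecaster reasoned that the product would lose the conjugation of the ethoxy oxygen with the diene, since C2 would become saturated. It expected the product to gain oxygen and carbonyl on one carbon and a more substituted double bond at C5. The forecaster judged that the loss would outweigh the gains, so that the step should be a little uphill.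

Now to the numbers: what follows is electronic energy at ωB97M-V/def2-TZVP on geometries from B3LYP-D3(BJ)/def2-SVP in the gas phase, with each barrier counted from the reactant at its lowest located minimum, wherever nothing else is named. The calculation finds an 18.5 kcal/mol barrier at ωB97M-V/def2-TZVP//B3LYP-D3(BJ)/def2-SVP in the gas phase, in electronic energy, above the reactant at its lowest located minimum. The blind forecast of 19.0 kcal/mol for the barrier in electronic energy above the reactant at its lowest located minimum at ωB97M-V/def2-TZVP//B3LYP-D3(BJ)/def2-SVP in the gas phase proved 0.5 kcal/mol too high, which counts as a hit.

The same saddle point can be quoted in other kinds of energy. The series opens with a 17.4 kcal/mol barrier at ωB97M-V/def2-TZVP//B3LYP-D3(BJ)/def2-SVP in the gas phase, in electronic energy with zero-point energy, above the reactant at its lowest located minimum. Next comes a 17.0 kcal/mol barrier at ωB97M-V/def2-TZVP//B3LYP-D3(BJ)/def2-SVP in the gas phase, in enthalpy, above the reactant at its lowest located minimum. The free energy of activation is the difference in free energy between the transition state and the reactant from which the count starts. The first value of this kind is an 18.4 kcal/mol barrier at ωB97M-V/def2-TZVP//B3LYP-D3(BJ)/def2-SVP in the gas phase, in free energy (harmonic, 1 atm), above the reactant at its lowest located minimum. Another standard state gives an 18.4 kcal/mol barrier at ωB97M-V/def2-TZVP//B3LYP-D3(BJ)/def2-SVP in the gas phase, in free energy (harmonic, 1 M), above the reactant at its lowest located minimum. A different treatment of the vibrations then gives an 18.0 kcal/mol barrier at ωB97M-V/def2-TZVP//B3LYP-D3(BJ)/def2-SVP in the gas phase, in free energy (low modes after Grimme, 1 atm), above the reactant at its lowest located minimum. Its companion for the other standard state is an 18.0 kcal/mol barrier at ωB97M-V/def2-TZVP//B3LYP-D3(BJ)/def2-SVP in the gas phase, in free energy (low modes after Grimme, 1 M), above the reactant at its lowest located minimum.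

What remains is the starting point of the count. A second zero gives an 18.5 kcal/mol barrier at ωB97M-V/def2-TZVP//B3LYP-D3(BJ)/def2-SVP in the gas phase, in electronic energy, above the minimum at the reactant end of the path.

The step leads to `CCO[C@@]1(C=O)C=CC=C1C`. The calculation has a reaction energy of 7.0 kcal/mol at ωB97M-V/def2-TZVP//B3LYP-D3(BJ)/def2-SVP in the gas phase, in electronic energy, between the reactant and the product, each at its lowest located minimum. The blind forecast of 1.5 kcal/mol for the reaction energy in electronic energy between the reactant and the product, each at its lowest located minimum at ωB97M-V/def2-TZVP//B3LYP-D3(BJ)/def2-SVP in the gas phase proved 5.5 kcal/mol too low. The path has a reaction energy of 8.5 kcal/mol at ωB97M-V/def2-TZVP//B3LYP-D3(BJ)/def2-SVP in the gas phase, in electronic energy, between the minima at the two ends of the path. It also has a reaction energy of 9.0 kcal/mol at B3LYP-D3(BJ)/def2-SVP in the gas phase, in electronic energy, between the minima at the two ends of the path.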